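Bonds to make and break in `COC(=O)C[C:6](=[CH2:4])[C:8](C(=O)OC)=[N+:7]=[N-:2]>>COC(=O)C[C:6]1=[C:8](C(=O)OC)[N:7]=[N:2][CH2:4]1`: C4-N2 is the one bond to make, and nothing has to break outright, so the other changes are changes of bond order along the chain. As drawn, from left to right, this step is a 1,5-electrocyclisation of a vinyldiazo compound to a 3H-pyrazole.

First the reactant, atom by atom. The open chain at issue runs C4, C6, C8, N7, N2. C4 is a terminal methylene carbon, doubly bonded to C6 and carrying two hydrogens. C6 has no hydrogen: besides C4 and C8 it holds a side chain, a methylene group carrying a methyl ester. C8 is the diazo carbon, and it holds a methyl ester group directly, so it has no hydrogen either. N7 is the inner nitrogen, with the formal plus charge; N2 is the terminal nitrogen, with the formal minus charge. That makes two ester groups on two different carbons, and as drawn their atoms stay outside the list of changing bonds.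

Now the changes. C4 and N2 are the two ends of the chain. C4-N2 forms between them, so a ring closes. C6-C8, a single bond in the reactant, rises to a double bond. C4-C6 drops to a single bond, and so does C8-N7. N7 and N2 are doubly bonded in both drawings. What is new in the product is a neutral five-membered ring: C4 is now a ring methylene bonded to N2, and the ring double bond between C6 and C8 bears the side chain on C6 and the ester group on C8.

The geometries come from B3LYP-D3(BJ)/def2-SVP; the barriers, electronic energies in the gas phase, count from the reactant at its lowest located minimum. Between B3LYP/def2-SVP and B3LYP-D3(BJ)/def2-SVP this step's barrier moves by -0.1 kcal/mol: from 27.5 kcal/mol to 27.4 kcal/mol. Of its class 54 steps are computed alike: for them that move has a median of -0.3 kcal/mol, and eight of ten lie between -0.7 kcal/mol and -0.1 kcal/mol: this step lies at the upper edge of that span. A small median move, -0.3 kcal/mol: on a next step of this class computed alike allow for 0.4 kcal/mol around the barrier at B3LYP/def2-SVP with the median added: so near the sum came to the barrier at B3LYP-D3(BJ)/def2-SVP in eight of ten or more of these steps. For this step the sum is 27.2 kcal/mol and the barrier at B3LYP-D3(BJ)/def2-SVP 27.4 kcal/mol: 0.2 kcal/mol apart, within the allowance.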